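The nitrone `[CH2:8]=[N+:5]([O-:6])c1ccccc1` has a phenyl group and the oxygen O6 on N5, and its carbon C8 is a bare methylene end. The alkene `[CH2:3]=[CH:1]C(=O)C(F)(F)F` bears a trifluoroacetyl group on C1, and C3 is again a methylene end. The reaction as drawn is `c1ccc([N+:5](=[CH2:8])[O-:6])cc1.O=C(C(F)(F)F)[CH:1]=[CH2:3]>>O=C(C(F)(F)F)[C@H:1]1[O:6][N:5](c2ccccc2)[CH2:8][CH2:3]1`. As drawn, from left to right, this step is a 1,3-dipolar cycloaddition of a nitrone to an alkene. Two bonds form, C8-C3 and O6-C1. The product has a five-membered ring, with the trifluoroacetyl group on the ring carbon next to oxygen. The transition state treated here is endo, with the trifluoroacetyl carbonyl group s-cis to the reacting C1-C3 double bond.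

The forecaster reasoned that the trifluoroacetyl group would lower the empty orbital of the alkene and shrink the gap to the nitrone. The barrier should therefore be low for a cycloaddition. The forecaster assumed that the unsubstituted nitrone carbon would add little penalty. Two new sigma bonds should outweigh the two lost pi bonds. The forecaster judged that lost delocalization and conjugation would take back some of that gain. The reaction should still lie strongly downhill on the electronic surface.

For the numbers that follow, energies are given in electronic energy at ωB97M-V/def2-TZVP//B3LYP-D3(BJ)/def2-SVP in the gas phase and a barrier is counted from the separated molecules, unless something else is named. The calculation finds a 1.8 kcal/mol barrier at ωB97M-V/def2-TZVP//B3LYP-D3(BJ)/def2-SVP in the gas phase, in electronic energy, above the separated molecules. The blind forecast of 12.0 kcal/mol for the barrier in electronic energy above the separated molecules at ωB97M-V/def2-TZVP//B3LYP-D3(BJ)/def2-SVP in the gas phase proved 10.2 kcal/mol too high. From a different starting point, the same saddle point shows an 11.8 kcal/mol barrier at ωB97M-V/def2-TZVP//B3LYP-D3(BJ)/def2-SVP in the gas phase, in electronic energy, above the complex of the two partners.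

The kinds of energy come next, each counted for this one saddle point. With the vibrational ground state included, the saddle point stands at a 3.6 kcal/mol barrier at ωB97M-V/def2-TZVP//B3LYP-D3(BJ)/def2-SVP in the gas phase, in electronic energy with zero-point energy, above the separated molecules. The enthalpy of activation is the enthalpy difference between the transition state and the starting molecules, that is, the electronic energy difference corrected for zero-point and thermal energy. The next entry on the ladder is a 2.9 kcal/mol barrier at ωB97M-V/def2-TZVP//B3LYP-D3(BJ)/def2-SVP in the gas phase, in enthalpy, above the separated molecules. The step to free energy brings a 16.9 kcal/mol barrier at ωB97M-V/def2-TZVP//B3LYP-D3(BJ)/def2-SVP in the gas phase, in free energy (harmonic, 1 atm), above the separated molecules. Going from electronic energy to free energy (harmonic, 1 atm) at B3LYP-D3(BJ)/def2-SVP in the gas phase raises the barrier, counted from the separated molecules, by 15.1 kcal/mol. The treatment of the low modes gives a 17.9 kcal/mol barrier at ωB97M-V/def2-TZVP//B3LYP-D3(BJ)/def2-SVP in the gas phase, in free energy (low modes after Grimme, 1 atm), above the separated molecules. The standard state is the last choice, with a 15.0 kcal/mol barrier at ωB97M-V/def2-TZVP//B3LYP-D3(BJ)/def2-SVP in the gas phase, in free energy (harmonic, 1 M), above the separated molecules and a 16.0 kcal/mol barrier at ωB97M-V/def2-TZVP//B3LYP-D3(BJ)/def2-SVP in the gas phase, in free energy (low modes after Grimme, 1 M), above the separated molecules.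

The step ends at the product. The reaction has a -35.1 kcal/mol reaction energy at ωB97M-V/def2-TZVP//B3LYP-D3(BJ)/def2-SVP in the gas phase, in electronic energy, between the separate, relaxed molecules of the two sides. The blind forecast of -32.0 kcal/mol for the reaction energy in electronic energy between the separate, relaxed molecules of the two sides at ωB97M-V/def2-TZVP//B3LYP-D3(BJ)/def2-SVP in the gas phase proved 3.1 kcal/mol too high. The path has a -25.1 kcal/mol reaction energy at ωB97M-V/def2-TZVP//B3LYP-D3(BJ)/def2-SVP in the gas phase, in electronic energy, between the minima at the two ends of the path. The same path shows a -20.7 kcal/mol reaction energy at B3LYP-D3(BJ)/def2-SVP in the gas phase, in electronic energy, between the minima at the two ends of the path.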